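`C/[N:7]=[N+:8](\C)[N-:3]c1cccc(Cl)c1.Cl[C:4]#[CH:5]`

The ring of atoms in which the bonds change has five members, N7, N8, N3, C5 and C4, and the reaction as drawn is `C/[N:7]=[N+:8](\C)[N-:3]c1cccc(Cl)c1.Cl[C:4]#[CH:5]>>C[N:7]1[N:8](C)[N:3](c2cccc(Cl)c2)[CH:5]=[C:4]1Cl`. The step drawn here, read from left to right, is a 1,3-dipolar cycloaddition of an azimine to an alkyne. The azimine is an open chain of three nitrogens, N7, N8 and N3. N7 is doubly bonded to N8 and carries a methyl group. N8 carries the formal positive charge and a second methyl group. N3, at the other terminus, carries the formal negative charge and a phenyl ring with a chlorine atom in the meta position. The alkyne is chloroacetylene: C4 carries chlorine, C5 carries hydrogen, and the two are joined by a triple bond. The right side is one neutral molecule, a five-membered ring of three adjacent nitrogens and two carbons. Two new bonds close it. N7-C4 forms between the methyl-bearing terminus of the azimine and the chlorine-bearing carbon. N3-C5 forms between the aryl-bearing terminus and the hydrogen-bearing carbon. N7-N8 drops to a single bond. C4-C5 drops to a double bond. No link between two atoms is gone on the product side, and the formal charges at N8 and N3 have no counterpart there. Each reaction energy is the difference between the separate, relaxed molecules of the two sides: what the product side has, less what the reactant side has; energies, geometries and harmonic frequencies alike come from B3LYP-D3(BJ)/def2-SVP, gas phase; the class is one in which two molecules become one; free energies are for ideal gases at 298.15 K, each species at 1 atm. This step's reaction energy: -61.2 kcal/mol in electronic energy, -46.0 kcal/mol in free energy; the correction is +15.2 kcal/mol. Two molecules end as one, so free motion has turned into vibration: the entropy term alone comes to +12.7 kcal/mol; the rest of the correction, +2.5 kcal/mol, is zero-point energy and thermal enthalpy. Leaving the class aside and counting all 22,021 computed steps in which two molecules become one, none larger than 28 non-hydrogen atoms, the corrections have their median at +18.1 kcal/mol; +16.1 kcal/mol to +19.7 kcal/mol holds four in five; for a step whose class is not counted, that gives: electronic reaction energy plus 18.1 kcal/mol, margin 2.0 kcal/mol. The margin is too narrow for some kinds of joining, though, whose correction is only about 15 kcal/mol. In this one class 413 steps are counted: median correction +17.3 kcal/mol, four fifths of them between +15.5 kcal/mol and +18.9 kcal/mol; this step lies under that range. For a further step of the class: add 17.3 kcal/mol to its electronic reaction energy to obtain the one in free energy; margin 1.8 kcal/mol, as far as that range reaches from the median; it is the correction's spread that the margin measures: how accurate the reaction energy is at this level is another matter. On this step, by the count of molecules alone, -61.2 kcal/mol plus 18.1 kcal/mol gives -43.1 kcal/mol, 2.9 kcal/mol from the computed -46.0 kcal/mol: outside the count's margin of 2.0 kcal/mol. By the class's median, -61.2 kcal/mol plus 17.3 kcal/mol, the estimate for this step is -43.9 kcal/mol: a gap of 2.1 kcal/mol to the computed -46.0 kcal/mol, outside the class's margin of 1.8 kcal/mol; of the two the class's rule lands nearer.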